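`O=[CH:6][CH:9](O)[CH:2]=O`

A: Four atoms make up the ring in which the bonds change at the saddle point: C2, H6, C6 and C9. The starting molecule is `O=[CH:6][CH:9](O)[CH:2]=O`, with C9 carrying a hydroxyl group and two aldehyde groups, one at C6 and one at C2.

B: And what leaves?

A: H6 sits on the aldehyde carbon C6. C6-H6 breaks, and C2-H6 forms. In the same step C9-C2 breaks. That releases C2 with its oxygen and two hydrogens as `C=O`.

B: What remains of the rest?

A: `O=[C:6]=[CH:9]O`. C6 keeps its oxygen, and C9-C6 rises to a double bond. C9 keeps its hydroxyl group.

B: So one molecule becomes two, through one hydrogen shift across the ring. At which level were the structures found?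

A: The saddle point and the minima on both sides were optimised at B3LYP-D3(BJ)/def2-SVP in the gas phase. Every other level is a single point on those structures. A convention before any energy: unless something else is named, an energy here is an electronic energy at B3LYP-D3(BJ)/def2-SVP in the gas phase, and a barrier is counted from the minimum at the reactant end of the path.

B: How high is the barrier, then, at the geometry's own level?

A: The climb comes out as a 66.6 kcal/mol barrier in electronic energy above the minimum at the reactant end of the path at B3LYP-D3(BJ)/def2-SVP in the gas phase. Between the two ends of the path stands a reaction energy in electronic energy between the minima at the two ends of the path at B3LYP-D3(BJ)/def2-SVP in the gas phase that comes to 32.5 kcal/mol.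

B: Now the same name minus its correction term. What does that give?

A: On those structures I find a 66.7 kcal/mol barrier in electronic energy above the minimum at the reactant end of the path at B3LYP/def2-SVP//B3LYP-D3(BJ)/def2-SVP in the gas phase. As for the shift, in electronic energy in the gas phase, the change from B3LYP-D3(BJ)/def2-SVP to B3LYP/def2-SVP//B3LYP-D3(BJ)/def2-SVP moves the barrier, counted from the minimum at the reactant end of the path, by 0.1 kcal/mol, which counts as about the same. For the two ends it returns a reaction energy in electronic energy between the minima at the two ends of the path at B3LYP/def2-SVP//B3LYP-D3(BJ)/def2-SVP in the gas phase that comes to 31.1 kcal/mol.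

B: Next the two levels with the other basis set. Which comes up next?

A: One of them yields a 72.1 kcal/mol barrier in electronic energy above the minimum at the reactant end of the path at M06-2X/def2-TZVP//B3LYP-D3(BJ)/def2-SVP in the gas phase. Against the geometry's own level, in electronic energy in the gas phase, the change from B3LYP-D3(BJ)/def2-SVP to M06-2X/def2-TZVP//B3LYP-D3(BJ)/def2-SVP raises the barrier, counted from the minimum at the reactant end of the path, by 5.4 kcal/mol. Its value for the two ends is a reaction energy in electronic energy between the minima at the two ends of the path at M06-2X/def2-TZVP//B3LYP-D3(BJ)/def2-SVP in the gas phase that comes to 34.2 kcal/mol.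

B: And the remaining one?

A: There the saddle point has a 71.4 kcal/mol barrier in electronic energy above the minimum at the reactant end of the path at ωB97M-V/def2-TZVP//B3LYP-D3(BJ)/def2-SVP in the gas phase. The ends of the path are separated by a reaction energy in electronic energy between the minima at the two ends of the path at ωB97M-V/def2-TZVP//B3LYP-D3(BJ)/def2-SVP in the gas phase that comes to 34.5 kcal/mol.

B: And its shift against the level of the geometry?

A: Here, in electronic energy in the gas phase, the change from B3LYP-D3(BJ)/def2-SVP to ωB97M-V/def2-TZVP//B3LYP-D3(BJ)/def2-SVP raises the barrier, counted from the minimum at the reactant end of the path, by 4.8 kcal/mol.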